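Student: How far along its path does the saddle point of this step lie, and does that go with the other steps of its class?

Tutor: Let us start from the drawing, `CC(=O)[C@H:6]1[CH:8]=[CH:9][CH2:1][O:4][S@@:5]1=O>>CC(=O)/[CH:6]=[CH:8]\[CH:9]=[CH2:1].O=[S:5]=[O:4]`. Look first at what sits on the labelled atoms of the left-hand molecule. C6 bears an acetyl group, a carbonyl carbon with a methyl group on it, as well as one hydrogen, and it stands between S5 and C8. C8 and C9 are joined by a double bond and carry one hydrogen each. C1 is a methylene carbon between C9 and O4. S5 is joined to C6 and O4 and also bears a doubly bonded oxygen that has no label. Read round the ring and you pass C6, C8, C9, C1, O4 and S5, which makes six atoms. As drawn, C6 and S5 are both stereocentres. On the right stand two molecules: an open chain with the acetyl group on C6 and a methylene end at C1, and sulfur dioxide, made of S5, O4 and the unlabelled oxygen.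

The step drawn here, read from left to right, is a retro-hetero-Diels-Alder loss of sulfur dioxide from a sultine to a diene.

Now follow the bonds, starting from the left-hand structure. C6-S5 breaks. C1-O4 breaks. These are the two bonds that the step breaks: C6 is the carbon bonded to sulfur, and C1 is the carbon bonded to oxygen. The four carbons C6, C8, C9 and C1 then stand as an open chain. In the drawing on the right, C6-C8 rises to a double bond, C9-C1 rises to a double bond, and C8-C9 drops to a single bond. On the sulfur side, O4-S5 rises to a double bond, and S5 keeps its unlabelled oxygen. The acetyl group stays on C6, so the carbonyl group of the product stands directly on the end of the diene. C1 carries nothing beyond its two hydrogens, and C8 and C9 keep one hydrogen each. At the saddle point the reacting atoms form a ring of six atoms, and its shape is endo, with the acetyl carbonyl group s-trans to the forming C6-C8 double bond.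

Energies are electronic, at B3LYP-D3(BJ)/def2-SVP in the gas phase, counted from the minimum at the reactant end of the path; how far a bond has come means the share made of its change in Wiberg bond order between the path's two ends.

The barrier comes to 24.5 kcal/mol, the reaction energy to +6.9 kcal/mol.

At the saddle point C6-S5 measures 2.36 Å (bond order 0.34) and C1-O4 measures 1.95 Å (bond order 0.41).

On the mean the two breaking bonds have come 57% of their way at the saddle point; the 276 steps of its class computed alike show a median of 55%, eight of ten between 53% and 57%: this step lies at the upper edge of that span, within a point of its end.

These steps split at their median reaction energy, +7.3 kcal/mol: the less uphill half has its saddle points at a median of 54%, the other half at 56%: in this class the bonds have come less far at the saddle points of the less uphill steps; this step is of the less uphill half.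

Three classes computed alike, in the order of their median reaction energies, each with that median and with the median of how far the bonds have come at its saddle points: a 1,3-dipolar cycloaddition of an azomethine ylide to an alkene, 263 steps: -43.1 kcal/mol, 26%; a 1,3-dipolar cycloaddition of a nitrile sulfide to a carbonyl group, 66 steps: -23.5 kcal/mol, 32%; this step's class, 276 steps: +7.3 kcal/mol, 55%.

In this step's class the bonds have come within 2 points of the class's median in eight of ten or more of the steps: so much to allow for on a next step of the class; less far the less uphill that next step is. At the more reliable ωB97M-V/def2-TZVP the median reaction energy for the 1,3-dipolar cycloaddition of an azomethine ylide to an alkene would be about -52 kcal/mol in place of -43.1 kcal/mol. At ωB97M-V/def2-TZVP the median reaction energy for the 1,3-dipolar cycloaddition of a nitrile sulfide to a carbonyl group would be about -36 kcal/mol in place of -23.5 kcal/mol.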